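What does it cost to open this ring, and what is left of the breaking bond at the saddle point? The step as drawn is `C[C@H:3]1[CH2:8][C:2](c2ccccc2F)=[N:1]1>>C/[CH:3]=[N:1]\[C:2](c1ccccc1F)=[CH2:8]`. The step drawn here, read from left to right, is a four-electron ring opening of a 1-azetine.

The reactant is a four-membered ring. Its atoms run N1, C2, C8, C3 and back to N1, with a double bond between C2 and N1. C2 carries the fluorophenyl group, C3 carries the methyl group, and C8 is a methylene carbon. On the product side the chain is open. One bond breaks, C8-C3. C8-C2 rises to a double bond, N1-C3 rises to a double bond, and C2-N1 drops to a single bond. Three further bonds therefore have to change along with the one that breaks. Do they all move in one sweep, or does the ring break open while the rest wait? And does charge gather at either end of the breaking bond?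

Begin with the plain geometry of the bond that has to go. The optimised structures have C8-C3 measuring 1.56 Å at the reactant end of the path and C8-C3 measuring 2.16 Å at the transition state. A length alone leaves open how much bonding survives there. By bond order is meant the Wiberg bond order in the IAO basis, by charge the IAO charge, at B3LYP-D3(BJ)/def2-SVP. The saddle-point structure shows C8-C3 with a bond order of 0.54 at the transition state, and C8-C3 has covered 47% of the way to its product bond order. What of the other three bonds at that same point? The calculation has C8-C2 with a bond order of 1.33, N1-C3 with a bond order of 1.36 and C2-N1 with a bond order of 1.48. Where does this structure stand between the two ends? The saddle point is central. Is there any pause on the way? Along the path the bonds change in one stage.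

Now the charge question, atom by atom. The calculation assigns -0.29 e on C8 at the reactant end of the path and -0.35 e on C8 at the transition state. At the other end of the breaking bond stand 0.03 e on C3 at the reactant end of the path and 0.07 e on C3 at the transition state.

That leaves the cost. What follows is electronic energy at M06-2X/def2-TZVP on geometries from B3LYP-D3(BJ)/def2-SVP in the gas phase wherever nothing else is named, with each barrier counted from the reactant at its lowest located minimum. How much of the answer hangs on the method? In the calculation, the barrier in electronic energy above the reactant at its lowest located minimum in the gas phase, always with the saddle point and the minima on both sides as optimised at B3LYP-D3(BJ)/def2-SVP, comes to 39.0 kcal/mol at B3LYP-D3(BJ)/def2-SVP, 42.2 kcal/mol at M06-2X/6-311+G(d,p), 43.6 kcal/mol at M06-2X/6-31G(d), 41.4 kcal/mol at PBE0-D3(BJ)/def2-TZVP and 42.1 kcal/mol at M06-2X/def2-TZVP. Does a polar continuum change the height? As computed, going from the gas phase to the SMD (solvation model based on density) continuum model of acetonitrile at B3LYP-D3(BJ)/def2-SVP, in electronic energy, moves the barrier, counted from the reactant at its lowest located minimum, by 1.0 kcal/mol, which counts as about the same. And a nonpolar one? Here too the calculation is specific: going from the gas phase to the SMD (solvation model based on density) continuum model of toluene at B3LYP-D3(BJ)/def2-SVP, in electronic energy, moves the barrier, counted from the reactant at its lowest located minimum, by 0.8 kcal/mol, which counts as about the same. Where, finally, does the step end? The open chain lies at the end of the path with a reaction energy in electronic energy between the separate, relaxed molecules of the two sides at M06-2X/def2-TZVP//B3LYP-D3(BJ)/def2-SVP in the gas phase that comes to 0.8 kcal/mol.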